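Two bonds have to be made and broken in `C[C:6](=[O:8])/[CH:5]=[C:3](/c1ccccn1)[CH3:1]>>C/[C:6]([OH:8])=[CH:5]/[C:3](c1ccccn1)=[CH2:1]`: H1-O8 forms and H1-C1 breaks. As drawn, from left to right, this step is a [1,5] sigmatropic shift of hydrogen from a methyl group, cis to the carbonyl group, to the oxygen of an enone or enal, giving a dienol. The reactant is an enone in which O8 is double-bonded to C6. C6 also carries a methyl group and is joined to the alkene carbon C5, which bears one hydrogen and is double-bonded to C3. C3 bears two substituents: the methyl carbon C1 and a pyridine ring, attached through the ring carbon next to the ring nitrogen. Across the double bond between C3 and C5, C1 stands on the same side as C6, and the pyridine ring stands on the side of the hydrogen at C5. H1 is one of the three hydrogens of C1. Five heavy atoms, C1, C3, C5, C6 and O8, link the carbon that gives up H1 to the oxygen that receives it. In the dienol `[CH2:1]=[C:3](/[CH:5]=[C:6](/C)[OH:8])c1ccccn1`, C1-C3 and C5-C6 each rise to a double bond, and C3-C5 and C6-O8 each drop to a single bond. C1 is now a methylene end bearing two hydrogens, and O8 bears the former H1 as a hydroxyl group on C6, on the same side of the new double bond as C3. The class here is one where one molecule passes through the saddle point; the barriers stand above the reactant at its lowest located minimum, and B3LYP-D3(BJ)/def2-SVP supplied energies, geometries and harmonic frequencies, for an ideal gas at 298.15 K and 1 atm. To reach a free energy of activation the electronic barrier is corrected for zero-point energy, for thermal enthalpy and, through minus the temperature times its change, for entropy. This step's barrier: 28.1 kcal/mol in electronic energy, 26.1 kcal/mol in free energy; the correction is -2.0 kcal/mol. In the 225 steps counted for this class the median correction is -1.6 kcal/mol, four in five from -2.0 kcal/mol to -1.2 kcal/mol; this step's correction lies at the lower end of that range. The rule to carry over: electronic barrier less 1.6 kcal/mol gives the barrier in free energy, within 0.4 kcal/mol for at least four in five counted steps. What the median correction gives here, 26.5 kcal/mol, misses the computed 26.1 kcal/mol by 0.4 kcal/mol: inside the margin.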